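`C[C:9]#[N+:7][O-:8].C[C:1](C)=[N:5]CC#N`

Which quantity goes along with the barrier when the group on C9 is changed?

Let us start with that one position. C9 is the carbon at the end of the three-atom unit C9, N7, O8, and five groups are tried on it: methyl, vinyl, bromo, trifluoromethyl and chloro. The other molecule stays the same throughout.

Here is the methyl member, drawn with its labels: `C[C:9]#[N+:7][O-:8].C[C:1](C)=[N:5]CC#N>>C[C:9]1=[N:7][O:8][C:1](C)(C)[N:5]1CC#N`. Read it slowly, one molecule at a time. In `C[C:9]#[N+:7][O-:8]`, C9 is joined to N7 by a triple bond, N7 carries a formal plus charge, and O8 carries a formal minus charge. The partner, `C[C:1](C)=[N:5]CC#N`, has a double bond between C1 and N5. C1 bears two methyl groups, and N5 bears a methylene group that ends in a cyano group. That cyano group stays as it is from left to right.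

Which bonds have to change, and what do they close? In the product, `C[C:9]1=[N:7][O:8][C:1](C)(C)[N:5]1CC#N`, two new bonds stand. C9-N5 forms and O8-C1 forms, while C9-N7 drops to a double bond and N5-C1 drops to a single bond. These are the drawn changes in every member. At the transition state of each member, the reacting atoms C9, N7, O8, C1 and N5 form a ring of five atoms.

Where, then, does the difference sit? The varied group is bonded directly to C9, the atom that takes up the new bond to N5. It stands on the reacting ring itself, and it remains on C9 in each product. As drawn, the five members fall into two groups, according to the atom bonded to C9. In the methyl, vinyl and trifluoromethyl members that atom is a carbon. In `C=C[C:9]#[N+:7][O-:8]` this carbon also carries a carbon-carbon double bond, and in `[O-:8][N+:7]#[C:9]C(F)(F)F` it carries three fluorines. In the bromo and chloro members a halogen sits on C9, as `[O-][N+]#CBr` and `[O-][N+]#CCl` show.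

How high is the climb for each? We need the ground rules for the energies here: the level is ωB97M-V/def2-TZVP//B3LYP-D3(BJ)/def2-SVP in the gas phase and the energies are given in electronic energy, unless something else is named; a barrier is counted from the separated molecules. Start with two of the groups bound through carbon: the barrier in electronic energy above the separated molecules at ωB97M-V/def2-TZVP//B3LYP-D3(BJ)/def2-SVP in the gas phase for the vinyl member, 9.7 kcal/mol, is lower than that for the methyl member, 11.6 kcal/mol. Next, put a carbon-bound group beside a halogen: the barrier in electronic energy above the separated molecules at ωB97M-V/def2-TZVP//B3LYP-D3(BJ)/def2-SVP in the gas phase for the trifluoromethyl member, 8.7 kcal/mol, and that for the chloro member, 7.8 kcal/mol, are about the same. The remaining halogen case, the bromo member, comes out with a barrier for the bromo member of 9.3 kcal/mol in electronic energy above the separated molecules at ωB97M-V/def2-TZVP//B3LYP-D3(BJ)/def2-SVP in the gas phase. Over the five members, the calculation finds a range of 3.8 kcal/mol between the lowest and the highest value of the barrier in electronic energy above the separated molecules at ωB97M-V/def2-TZVP//B3LYP-D3(BJ)/def2-SVP in the gas phase in the series.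

Now look inside the transition state, where the next questions concern bond orders and charges. Bond orders are Wiberg bond orders in the IAO basis and charges are IAO charges, at B3LYP-D3(BJ)/def2-SVP. How far along the path does the saddle point lie? In the calculation, the transition state is early in all five members. Take the methyl member once more: C9-N5 has made 29% of its change in bond order at the transition state of the methyl member, and O8-C1 has made 21% of its change in bond order. Then turn to the group with three fluorines. C9-N5 has made 31% of its change in bond order at the transition state of the trifluoromethyl member, and O8-C1 has made 9% of its change in bond order. Which of the two new bonds has come further there? At the transition state of the trifluoromethyl member, O8-C1 is less advanced than C9-N5.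

Now for your question itself, one quantity at a time. The first candidate is the energy of the whole reaction, from the two molecules to the ring. In rising order of the reaction energy in electronic energy between the separate, relaxed molecules of the two sides at ωB97M-V/def2-TZVP//B3LYP-D3(BJ)/def2-SVP in the gas phase: the chloro member, -54.9 kcal/mol; the bromo member, -51.7 kcal/mol; the trifluoromethyl member, -49.0 kcal/mol; the methyl member, -45.7 kcal/mol; the vinyl member, -44.1 kcal/mol. Does the reaction energy go along with the barrier here?

Among the five members, in five of the six pairs that differ in both, the lower barrier in electronic energy above the separated molecules at ωB97M-V/def2-TZVP//B3LYP-D3(BJ)/def2-SVP in the gas phase goes with the lower reaction energy between the separate, relaxed molecules of the two sides, in the other one with the higher.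

The second candidate sits on the very atom that carries the varied group. We read it at the saddle point, for one atom across the five members. In rising order of the charge on C9 at the transition state: the bromo member, -0.09 e; the chloro member, -0.03 e, and the trifluoromethyl member, -0.03 e, about the same; the vinyl member, 0.08 e, and the methyl member, 0.09 e, about the same. Does the charge on C9 at the transition state go along with the barrier?

Among the five members, in four of the five pairs that differ in both, the lower barrier in electronic energy above the separated molecules at ωB97M-V/def2-TZVP//B3LYP-D3(BJ)/def2-SVP in the gas phase goes with the more negative charge on C9 at the transition state, in the other one with the more positive; in one further pair the barrier differs though that charge does not.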